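In `COC(=O)[C:5]1=[C:9](C(=O)OC)[N:10](C)[C:7](=[O:6])[C:1]1=[O:2]` one methyl ester group sits on C5 and a second methyl ester group sits on C9, a methyl group sits on N10, and C7 and C1 each carry a doubly bonded oxygen, O6 and O2. The molecule contains a five-membered ring, made up of four carbons and one nitrogen. Inside that ring, C5 and C9 share the one carbon-carbon double bond, C1 and C7 are neighbours, N10 stands between C7 and C9, and C1 stands between C7 and C5. The bonding partners of C7 are therefore N10, C1 and O6, and those of C1 are C7, C5 and O2. Each ester-bearing carbon has one of the two oxygen-bearing carbons or the nitrogen as its neighbour: C5 is bonded to C1, and C9 is bonded to N10. The step as drawn is `COC(=O)[C:5]1=[C:9](C(=O)OC)[N:10](C)[C:7](=[O:6])[C:1]1=[O:2]>>COC(=O)[C:5](/[C:9](C(=O)OC)=[N:10]/C)=[C:1]=[O:2].[C-:7]#[O+:6]`. As drawn, from left to right, this step is a loss of carbon monoxide from a pyrrole-2,3-dione to an imidoylketene.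

Two bonds break, N10-C7 and C7-C1, and both belong to C7. C7 leaves the ring with O6 as `[C-:7]#[O+:6]`, which is drawn with a triple bond between these two atoms and with a formal negative charge on C7 and a formal positive charge on O6. No bond appears between atoms that were unconnected in the reactant. The four remaining ring atoms become the open chain of `COC(=O)[C:5](/[C:9](C(=O)OC)=[N:10]/C)=[C:1]=[O:2]`, running from O2 through C1, C5 and C9 to N10. Along this chain, C1-C5 rises to a double bond, C5-C9 drops to a single bond, and N10-C9 rises to a double bond. C1 then has O2 and C5 as its two neighbours and is the central carbon of the ketene unit. C5, the end carbon of that unit, still bears its methyl ester group. C9 keeps the other methyl ester group and is now the carbon of the carbon-nitrogen double bond, and N10 keeps its methyl group. As drawn, no bond within the two ester groups or the methyl group changes.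

A bond's progress is the share made of its change in Wiberg bond order from end to end of the path; the energies, electronic, in the gas phase, at B3LYP-D3(BJ)/def2-SVP, count from the minimum at the reactant end of the path. This step's barrier is 42.5 kcal/mol and its reaction energy +33.2 kcal/mol. The saddle point has N10-C7 at 2.11 Å (bond order 0.29) and C7-C1 at 2.28 Å (bond order 0.24). The 49 steps of its class, computed alike, have a median of 75% for how far the two breaking bonds have come at the saddle point, and eight of ten lie between 71% and 78%; here it is 73% on the mean: this step lies inside that span. These steps split at their median reaction energy, +39.7 kcal/mol: the less uphill half has its saddle points at a median of 73%, the other half at 75%: in this class the bonds have come less far at the saddle points of the less uphill steps; this step is of the less uphill half. Over 87 classes computed alike the classes' saddle points lie at a median of 27% in the most downhill third of the classes, by their median reaction energies (-107.9 kcal/mol to -31.5 kcal/mol), of 39% in the middle third and of 51% in the third at the uphill end (-9.5 kcal/mol to +39.7 kcal/mol); this step's class, at +39.7 kcal/mol, stands in the last third; for related steps textbooks know this direction, the more downhill the earlier the saddle point, as the Hammond postulate. In this step's class the bonds have come within 4 points of the class's median in eight of ten or more of the steps: so much to allow for on a next step of the class; less far the less uphill that next step is. On the same geometries the more reliable ωB97M-V/def2-TZVP gives this step a reaction energy of +23.9 kcal/mol. At ωB97M-V/def2-TZVP the median reaction energy for this step's class would be about +31 kcal/mol in place of +39.7 kcal/mol.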